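`FC(F)(F)[C:8](=[CH2:3])[N-:7][N+:5]#[C:4]c1ccccc1`

Both substrates are drawn as an open chain, with a phenyl group on C4 at one end and a bare methylene carbon, C3, at the other. The group that varies sits on C8, the carbon right next to that methylene: a trifluoromethyl group in `FC(F)(F)[C:8](=[CH2:3])[N-:7][N+:5]#[C:4]c1ccccc1` and a 3-pyridyl ring in `c1ccc([C:4]#[N+:5][N-:7][C:8](c2cccnc2)=[CH2:3])cc1`. Between C4 and C8 stand the two nitrogens, N5 with a formal plus charge and N7 with a formal minus charge. Everything else in the two molecules is identical.

For the trifluoromethyl case the drawn reaction is `FC(F)(F)[C:8](=[CH2:3])[N-:7][N+:5]#[C:4]c1ccccc1>>FC(F)(F)[C:8]1=[N:7][N:5]=[C:4](c2ccccc2)[CH2:3]1`, and the 3-pyridyl case is drawn the same way. The product is a five-membered ring with two nitrogens side by side. One bond forms, C4-C3. N7-C8 rises to a double bond, and C8-C3 drops to a single bond. C4-N5, drawn as a triple bond in the substrate, ends up as a double bond in the ring. The varied group makes no new bond of its own. It stands on an atom whose links to N7 and to C3 both change, and that atom is the direct neighbour of C3, one end of the new bond.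

That placing leaves several questions open for a chemist choosing between the two substrates. How high is the barrier with each group on C8? How close do C4 and C3 come at each transition state? What charge do those two atoms carry there? Where does each step end?

For the energies, the level is ωB97M-V/def2-TZVP//B3LYP-D3(BJ)/def2-SVP in the gas phase and the energies are given in electronic energy, unless something else is named; a barrier is counted from the reactant at its lowest located minimum. On the barrier itself, going from the 3-pyridyl member to the trifluoromethyl member raises the barrier in electronic energy above the reactant at its lowest located minimum at ωB97M-V/def2-TZVP//B3LYP-D3(BJ)/def2-SVP in the gas phase by 1.9 kcal/mol, from 12.8 kcal/mol to 14.7 kcal/mol.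

Now the two transition states, starting with the one bond that is new. The group on C8 stands one atom away from it, and the distance across the gap is the plain thing to read. In the calculation, C4-C3 at the transition state of the 3-pyridyl member, 2.42 Å, is longer than that bond at the transition state of the trifluoromethyl member, 2.38 Å.

Next come the two atoms being joined. On terms, the bond orders are of Wiberg's kind, in the IAO basis and the charges are IAO charges, at B3LYP-D3(BJ)/def2-SVP. The two members are about the same in the charge on C4 and the charge on C3, all at the transition state.

Where along the path does the saddle point lie? Here the transition state is early in both members.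

Each step ends at the closed ring, and the energy of that end can be compared across the pair. The reaction energy in electronic energy between the separate, relaxed molecules of the two sides at ωB97M-V/def2-TZVP//B3LYP-D3(BJ)/def2-SVP in the gas phase for the trifluoromethyl member, -48.3 kcal/mol, is higher than that for the 3-pyridyl member, -52.4 kcal/mol.

One comparison remains, made with the method that produced the geometries. The barrier in electronic energy above the reactant at its lowest located minimum at B3LYP-D3(BJ)/def2-SVP in the gas phase for the 3-pyridyl member, 16.0 kcal/mol, is lower than that for the trifluoromethyl member, 19.3 kcal/mol.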